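The cyanomethyl member: `N#CC/[CH:4]=[CH:2]/[CH2:7][B:6](Cl)Cl>>N#CC[C@H:4]([CH:2]=[CH2:7])[B:6](Cl)Cl`. The phenyl member: `Cl[B:6](Cl)[CH2:7]/[CH:2]=[CH:4]/c1ccccc1>>Cl[B:6](Cl)[C@H:4](c1ccccc1)[CH:2]=[CH2:7]`. Read from left to right, both reactions drawn here are of one class: each is a 1,3-borotropic shift of an allylboron compound.

The single change between the two structures is the group on C4: a cyanomethyl group in the cyanomethyl member, a phenyl group in the phenyl member. Each reactant carries a dichloroboryl group, in which B6 holds two chlorine atoms and is bonded to the methylene carbon C7. C7 is bonded to C2, and C2 is joined to C4 by a trans double bond. Besides the varied group, C4 carries one hydrogen. In both reactions, B6-C4 forms and B6-C7 breaks, while C7-C2 rises to a double bond and C2-C4 drops to a single bond. The varied group sits directly on C4, an atom that gains a bond to boron, and its own bond to C4 stays intact. In the cyanomethyl member, a methylene carbon links the cyano group to C4; in the phenyl member, a ring carbon is bonded to C4. Each product has B6 on C4, which now bears hydrogen, the dichloroboryl group, the varied group and a terminal vinyl group made up of C2 and C7.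

Which barrier is the lower is said only for gaps over 1.0 kcal/mol; all barriers here come from one level, B3LYP-D3(BJ)/def2-SVP, in the gas phase; a barrier means, for both members, the height above the reactant at its lowest located minimum; one set of geometries, from B3LYP-D3(BJ)/def2-SVP, serves both kinds of energy, and the harmonic frequencies come from there too; a free energy here means 298.15 K and an ideal gas at 1 atm for every molecule. In electronic energy the barrier is 24.7 kcal/mol for the cyanomethyl member and 26.0 kcal/mol for the phenyl member, a gap of 1.3 kcal/mol with the cyanomethyl member as the lower. The cyanomethyl member comes to a barrier of 26.9 kcal/mol in free energy, the phenyl member to one of 28.2 kcal/mol; the cyanomethyl member's is the lower by 1.3 kcal/mol. The barriers move by +2.2 kcal/mol for the cyanomethyl member and by +2.2 kcal/mol for the phenyl member between electronic energy and free energy: taken as the phenyl member's barrier less the cyanomethyl member's, the gap is +1.3 kcal/mol before the change and after, the same to the tenth. Among 130 counted pairs that 95 reactions of the class form, barriers move by 2.2 kcal/mol in the median, gaps by 0.5 kcal/mol, each taken without its sign; in eight of ten pairs the gap moves by 0.9 kcal/mol at most; the order that is called in electronic energy, in 88 pairs, stands in free energy in 82, is turned round in none and is too close to call in 6; the count takes in this pair too. For a further pair of this class, what the gap is in electronic energy serves as the estimate in free energy, and eight of ten stay within 0.9 kcal/mol of that; a barrier by itself moves by 2.2 kcal/mol in the median, at least twice as far as a gap (0.5 kcal/mol); none of these numbers says how accurate the harmonic treatment is. This pair's own move of the gap, 0.0 kcal/mol, lies within the 0.9 kcal/mol that covers eight cases of ten; and the order stands: the lower barrier is the cyanomethyl member's in electronic energy and in free energy.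

How often such an estimate holds was counted on some computed cases of the class; for further cases it may hold less often.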